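At the reactant end of the path, before any bond has started to change, the molecule is `CC(=O)OC[C:9](=[O:8])[Si:4](C)(C)C`, and the structure drawn at the other end of the path is `CC(=O)OC[C:9][O:8][Si:4](C)(C)C`. The step drawn here, read from left to right, is a 1,2-shift of silicon from carbon to oxygen in an acylsilane.

Take the left-hand structure from one end to the other. An acetyl group sits on an oxygen, that oxygen sits on a methylene carbon, and the methylene carbon is joined to the carbonyl carbon C9. The chain is thus an acetate ester whose alcohol part ends in the acylsilane carbon. C9 carries three partners: the doubly bonded oxygen O8, the silicon Si4 and the methylene carbon. Si4 carries C9 and three methyl groups. O8 has C9 as its one neighbour, and at this end of the path Si4 and O8 are joined only through C9.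

Three atoms take part in the changes: Si4, C9 and O8. Si4-O8 forms. Si4-C9 breaks. C9-O8 drops to a single bond. The silicon therefore moves between two neighbouring atoms, from the carbon of the carbonyl group to its oxygen, and it carries its three methyl groups along. None of the three reacting atoms bears a hydrogen.

Now the right-hand structure. O8 stands between C9 and Si4, with a single bond to each. C9 is drawn with two bonds, one to O8 and one to the methylene carbon, which makes it a carbene carbon. The methylene carbon stays on C9 at both ends, and the acetate oxygen stays on the methylene carbon, one atom away from C9. The whole acetate ester is drawn alike on both sides of the arrow, and none of its bonds appears among those that change. Neither structure carries a formal charge, and neither contains a ring.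

How far a bond has come means the share that it has made of its change in Wiberg bond order between the path's two ends; energies are electronic, at B3LYP-D3(BJ)/def2-SVP, in the gas phase, counted from the minimum at the reactant end of the path. 37.4 kcal/mol up to the saddle point, +29.7 kcal/mol from end to end of the path. At the saddle point Si4-O8 measures 1.89 Å (bond order 0.40) and Si4-C9 measures 2.06 Å (bond order 0.46). There the two forming and breaking bonds have come 52% of their way on the mean; in its class, 50 steps computed alike, the median is 56% and eight of ten lie between 50% and 62%: this step lies inside that span. Of these steps the half with a reaction energy of +32.5 kcal/mol or under has its saddle points at a median of 51%, the other half at 58%: in this class the bonds have come less far at the saddle points of the less uphill steps; this step is of the less uphill half. Three classes computed alike, in the order of their median reaction energies, each with that median and with the median of how far the bonds have come at its saddle points: a 1,3-dipolar cycloaddition of an azomethine ylide to an alkyne, 126 steps: -67.5 kcal/mol, 21%; a 1,3-shift of boron from carbon to oxygen in an alpha-boryl ketone, 59 steps: -13.4 kcal/mol, 52%; this step's class, 50 steps: +32.5 kcal/mol, 56%. On a next step of this step's class allow for 6 points to either side of the class's median: eight of ten or more of its steps lie within that; less far the less uphill that next step is. With the geometries unchanged, a better level, ωB97M-V/def2-TZVP, gives this step a barrier of 30.4 kcal/mol and a reaction energy of +22.8 kcal/mol. At ωB97M-V/def2-TZVP the median reaction energy for this step's class would be about +26 kcal/mol in place of +32.5 kcal/mol.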